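Which bonds does the step between a terminal alkyne and a methyl boron dichloride make and break, atom by atom? In `Brc1ccc(C[C:8]#[CH:5])cc1.C[B:3](Cl)[Cl:7]>>C[B:3](Cl)/[CH:5]=[C:8](/Cc1ccc(Br)cc1)[Cl:7]`, a hydrogen sits on the terminal alkyne carbon C5, a methylene group sits on the internal alkyne carbon C8, and a methyl group and two chlorines sit on B3, one of those chlorines being Cl7. As drawn, from left to right, this step is a haloboration of an alkyne, boron and the halogen adding to one side over four centres.

The left side holds two molecules. The alkyne `[CH:5]#[C:8]Cc1ccc(Br)cc1` has a benzene ring that carries bromine para to the methylene group, and its triple bond runs between C5 and C8. The borane `C[B:3](Cl)[Cl:7]` has a boron atom with three neighbours. The right side holds one molecule, the alkene `C[B:3](Cl)/[CH:5]=[C:8](\[Cl:7])Cc1ccc(Br)cc1`. Two bonds are new on the product side, C5-B3 and C8-Cl7, and one is gone, B3-Cl7. Boron stands on the terminal carbon C5 and chlorine on the internal carbon C8. The C5-C8 triple bond of the alkyne stands as a double bond in the product. Across that double bond, B3 and Cl7 are cis as drawn, and the methylene group on C8 is trans to B3.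

Each reaction energy is the difference between the separate, relaxed molecules of the two sides: what the product side has, less what the reactant side has; throughout this class two molecules become one; everything here is at B3LYP-D3(BJ)/def2-SVP in the gas phase, the geometries and harmonic frequencies too. A correction of +3.0 kcal/mol leads from this step's reaction energy of -22.0 kcal/mol in electronic energy to -19.0 kcal/mol with zero-point energy. The correction is a change in zero-point energy, the energy that every vibration keeps even at absolute zero: two molecules end as one, so free motion has turned into further vibrations, and the product side holds more zero-point energy. For the 22,029 computed steps of whatever class in which two molecules become one, the largest with 28 non-hydrogen atoms, the median of the corrections is +4.5 kcal/mol and four in five fall between +3.4 kcal/mol and +5.6 kcal/mol; for a similar step of a class not counted here: add 4.5 kcal/mol to its electronic reaction energy; margin 1.1 kcal/mol. That margin comes from the classes counted, most of them cycloadditions, and holds less often outside them. Counting this class alone, 62 steps give a median correction of +2.7 kcal/mol, four in five between +2.4 kcal/mol and +3.1 kcal/mol; this step lies inside that range. The finer rule puts the reaction energy with zero-point energy of a further step of the class at its electronic reaction energy plus 2.7 kcal/mol, margin 0.4 kcal/mol, that range's farthest reach from its median; what the margin covers is the correction's spread, not the error of a reaction energy. Worked on this step, the rule by the count of molecules gives -17.5 kcal/mol; computed: -19.0 kcal/mol; 1.5 kcal/mol apart, outside the count's margin of 1.1 kcal/mol. By the class's median, -22.0 kcal/mol plus 2.7 kcal/mol, the estimate for this step is -19.3 kcal/mol: a gap of 0.3 kcal/mol to the computed -19.0 kcal/mol, inside the class's margin of 0.4 kcal/mol; of the two the class's rule lands nearer.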